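In `c12nc(N3CCC(N4CCCCC4)CC3)sc2cc(C#N)c[n:2]1.[Br:7][CH2:3]C=C>>c1(C#N)cc2sc(nc2[n+:2](c1)[CH2:3]C=C)N1CCC(N2CCCCC2)CC1.[Br-:7]` two bonds change: N2-C3 forms and C3-Br7 breaks. As drawn, the step is an SN2 attack on an alkyl halide by a pyridine-type ring nitrogen. N2 is a member of a six-membered ring of the substrate, C3 is the methylene carbon of the allyl bromide that bears Br7, and in the product N2 carries the allyl group and a formal positive charge, beside a bromide ion.

One saddle point lies between these two sides. How high is it? A sceptic wants two things settled before accepting any number: which kind of energy is meant, and where does the count begin? The origin of both geometries and energies is the neural network potential OrbMol v2. Gas-phase electronic energy is meant, measured from the separated molecules, unless noted. For this step the computation gives a barrier that comes to 25.9 kcal/mol above the separated molecules, in electronic energy. A single initial conformer underlies the barrier.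

Bare electronic energy holds no vibrations, so what becomes of the barrier once they are included? One term needs defining first. In the treatment of low modes after Grimme, each vibration's entropy lies between that of a harmonic oscillator and that of a free rotor, the closer to the rotor the softer the vibration, while zero-point energy and enthalpy stay harmonic. In free energy (298 K, 1 atm, low modes treated after Grimme), the barrier counted from the separated molecules is 14.2 kcal/mol higher than in electronic energy. The saddle point then stands at a barrier that comes to 40.1 kcal/mol above the isolated molecules, in free energy.

That leaves the second question. For two partners, what other place is there to count from, and how far away does it lie? The same saddle point also has a barrier that comes to 34.9 kcal/mol above the partners' complex, in electronic energy. The electronic barrier is 9.0 kcal/mol higher from the complex of both partners than from the separate molecules. What does that place give for the other kind of energy? The answer is a barrier that comes to 35.6 kcal/mol above the partners' complex, in free energy. The potential approximates ωB97M-V with def2-TZVPD.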